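The forecaster thought at once of a dipole adding across a small-ring double bond. The drawn structures are `C=C[C:6](=[N+:9]=[N-:7])C(=O)OC` and `[CH:3]1=[CH:4]C1`, and the product is `C=C[C@:6]1(C(=O)OC)[N:9]=[N:7][C@H:3]2C[C@H:4]21`. In the labelled drawing the carbon that carries the vinyl group, the ester group and the diazo unit is C6. The nitrogen next to it is N9 and the outer nitrogen is N7. The two alkene carbons of the three-membered ring are C3 and C4. C6-C4 forms and N7-C3 forms, so a new ring is closed onto the small one.

The forecaster reasoned that the ester group pulls electron density from C6, and it reasoned, mistakenly, that this makes N7 the more nucleophilic end; in a diazo compound the nucleophilic end is the carbon. The small ring's double bond was thought to be bent already, so that pyramidalizing its carbons should cost the molecule hardly anything. From this the forecaster expected an easy climb, easier than an open-chain alkene would give with the same dipole. It reasoned that the contacts between the two molecules at the saddle point would bring the climb down further. For the geometry the forecaster expected the new carbon-carbon bond to be the longer of the two, since C6 is the substituted carbon. The new nitrogen-carbon bond should be the shorter one, in the forecaster's view. With a strongly energy-releasing reaction and an easy climb, the forecaster expected the saddle point to come early on the path.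

Now to the calculation, and to names: partner A is `C=C[C:6](=[N+:9]=[N-:7])C(=O)OC`, which bears C6, N7 and N9, and partner B is `[CH:3]1=[CH:4]C1`, which bears C3 and C4. The reacting atoms form a ring of five atoms at the saddle point, which carries a single imaginary frequency of 449i cm-1. The optimised structure has C6-C4 measuring 2.32 Å at the transition state. On that carbon-carbon distance, the forecast of 2.35 Å for C6-C4 is 0.03 Å longer than the calculated value and counts as a hit. The other new contact appears as N7-C3 measuring 2.23 Å. The forecast of 2.15 Å for N7-C3 is 0.08 Å shorter than the calculated value and counts as a hit. For scale, the finished ring has C6-C4 measuring 1.53 Å at the product end of the path and N7-C3 measuring 1.45 Å.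

How far have the bonds come at that point? A word on terms: by bond order is meant the Wiberg bond order in the IAO basis, by charge the IAO charge, at B3LYP-D3(BJ)/def2-SVP. In the calculation, C6-C4 has covered 26% of the way to its product bond order at the transition state, and N7-C3 has covered 28% of the way to its product bond order. Where the saddle point lies along the path is the next question: the blind forecast that the transition state would be early holds: the transition state is early.

What remains is the height of the climb. For all that follows, energies are given in electronic energy at B3LYP-D3(BJ)/def2-TZVP//B3LYP-D3(BJ)/def2-SVP in the gas phase, unless something else is named, and a barrier is counted from the separated molecules. The whole reaction comes with a reaction energy of -41.6 kcal/mol in electronic energy between the separate, relaxed molecules of the two sides at B3LYP-D3(BJ)/def2-TZVP//B3LYP-D3(BJ)/def2-SVP in the gas phase. Bending and contact can be told apart, and the 17.1 kcal/mol of electronic energy to distort partner A, the 6.4 kcal/mol of electronic energy to distort partner B and the electronic interaction energy of -15.4 kcal/mol between them add up to the barrier of 8.1 kcal/mol in electronic energy above the separated molecules at B3LYP-D3(BJ)/def2-SVP in the gas phase. The computed climb itself is a barrier of 11.2 kcal/mol in electronic energy above the separated molecules at B3LYP-D3(BJ)/def2-TZVP//B3LYP-D3(BJ)/def2-SVP in the gas phase. Against this number, the blind forecast of 9.0 kcal/mol for the barrier in electronic energy above the separated molecules at B3LYP-D3(BJ)/def2-TZVP//B3LYP-D3(BJ)/def2-SVP in the gas phase lies 2.2 kcal/mol under the calculated value. With the geometries unchanged, a better level, ωB97M-V/def2-TZVP, gives this step a barrier of 12.5 kcal/mol and a reaction energy of -53.2 kcal/mol.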